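We have two ketones on the board, `O=C(c1ccccc1Cl)C1CC1` and `O=C(C1CC1)C1CC1`, and each meets ethanol, `CCO`. The reaction of the chlorinated ketone, as drawn, is `C[CH2:5][OH:9].Clc1ccccc1[C:1](C1CC1)=[O:4]>>C[CH:5]=[O:9].Clc1ccccc1[C@@H:1](C1CC1)[OH:4]`. C1 is the carbonyl carbon and O4 its oxygen. C5 is the carbinol carbon of ethanol and carries H5, while O9 is the hydroxyl oxygen and carries H9. H5-C1 forms and H9-O4 forms; H5-C5 breaks and O9-H9 breaks. On the drawing, C5-O9 rises to a double bond and C1-O4 drops to a single bond.

Both ketones carry a cyclopropyl group on C1. The one change is the other group on C1: a 2-chlorophenyl group in one member, a second cyclopropyl group in the other. It sits directly on an atom that receives a new bond.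

From the structures alone, the forecaster reasoned that a cyclopropyl group would donate electron density into the carbonyl and stabilise the flat ketone. It reasoned that the dicyclopropyl ketone would have a less electrophilic C1, and that this stabilisation would be given up on pyramidalising. The forecaster argued that the ortho chlorine would withdraw electrons and make C1 more electrophilic. It thought that the chlorine would also twist the aryl ring out of the carbonyl plane, and that little stabilisation would be sacrificed on the way to the transition state. The forecaster concluded that the 2-chlorophenyl member should have the lower barrier, and it guessed a size for the gap.

Unless something else is named, barriers are counted from the separated molecules and given in electronic energy, in the gas phase, at ωB97M-V/def2-TZVP//B3LYP-D3(BJ)/def2-SVP. On the order of the pair, the blind forecast that the 2-chlorophenyl member would have the lower barrier holds: the barrier in electronic energy above the separated molecules at ωB97M-V/def2-TZVP//B3LYP-D3(BJ)/def2-SVP in the gas phase for the 2-chlorophenyl member, 27.3 kcal/mol, is lower than that for the cyclopropyl member, 31.7 kcal/mol. The blind forecast of 2.0 kcal/mol for the gap by which the 2-chlorophenyl member would lie below the other, both barriers taken in electronic energy above the separated molecules at ωB97M-V/def2-TZVP//B3LYP-D3(BJ)/def2-SVP in the gas phase, came out 2.4 kcal/mol too small. Read from one member to the other, the barrier in electronic energy above the separated molecules at ωB97M-V/def2-TZVP//B3LYP-D3(BJ)/def2-SVP in the gas phase of the cyclopropyl member lies 4.4 kcal/mol above that of the 2-chlorophenyl member.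

Now we look at each transition state, and we begin at C1, the atom that carries the changed group. Charges are IAO charges and bond orders are Wiberg bond orders in the IAO basis, at B3LYP-D3(BJ)/def2-SVP. The bond to ask about is H5-C1, and with it H5-C5, which shares H5. Then come H9-O4 and O9-H9, which share H9. At the transition state of the 2-chlorophenyl member, H5-C1, H9-O4, H5-C5 and O9-H9 are about equally far along. Turning to the other ketone, H5-C5 and H5-C1 are about equally far along at the transition state of the cyclopropyl member, and at the transition state of the cyclopropyl member, H9-O4 and O9-H9 are about equally far along. Placing the saddle point on the path, the transition state is central in both members. Bond by bond and atom by atom, the two members are about the same in the share of its change in bond order that H5-C1 has made, the share of its change in bond order that H9-O4 has made, the share of its change in bond order that H5-C5 has made, the share of its change in bond order that O9-H9 has made, the charge on H5, the charge on C5, the charge on O9, the charge on H9, the charge on C1 and the charge on O4, all at the transition state.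

At the end of the step, the reaction energy in electronic energy between the separate, relaxed molecules of the two sides at ωB97M-V/def2-TZVP//B3LYP-D3(BJ)/def2-SVP in the gas phase for the 2-chlorophenyl member, 3.3 kcal/mol, is lower than that for the cyclopropyl member, 9.2 kcal/mol. We finish by returning to the barriers, where the barrier in electronic energy above the separated molecules at B3LYP-D3(BJ)/def2-SVP in the gas phase for the cyclopropyl member, 22.9 kcal/mol, is higher than that for the 2-chlorophenyl member, 17.8 kcal/mol.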